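Both reactants carry a trimethylsilyl group on the one saturated carbon of a five-membered carbon ring. In the nitro member, `C[Si:8](C)(C)[C@H:5]1[CH:4]=[CH:2][CH:9]=[C:1]1[N+](=O)[O-]`, that carbon is C5, and the silicon atom Si8 passes from C5 to its ring neighbour C4 to give `C[Si:8](C)(C)[C@H:4]1[CH:2]=[CH:9][C:1]([N+](=O)[O-])=[CH:5]1`. Si8-C5 breaks and Si8-C4 forms in the same step. Around the ring, C5-C1 and C2-C9 each rise to a double bond, while C4-C2 and C9-C1 each drop to a single bond. The 2-furyl member, `C[Si:8](C)(C)[C@H:5]1[CH:4]=[CH:2][CH:9]=[C:1]1c1ccco1`, has the same reacting atoms and differs in one group alone: the 2-furyl group takes the place of the nitro group on C1. This group stands directly next to C5, the atom that loses Si8. C1 has no bond to C4, the atom that receives Si8.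

What does this one change do to the barrier? Does it reach Si8-C5, the bond at the carbon beside the group, in another way than Si8-C4, the bond at the carbon beyond? What charge do the two ring carbons carry on the way, and where does the step end?

The level is ωB97M-V/def2-TZVP//B3LYP-D3(BJ)/def2-SVP in the gas phase and the energies are given in electronic energy, unless something else is named; a barrier is counted from the reactant at its lowest located minimum. In the calculation, from the 2-furyl member to the nitro member the barrier in electronic energy above the reactant at its lowest located minimum at ωB97M-V/def2-TZVP//B3LYP-D3(BJ)/def2-SVP in the gas phase goes down by 2.4 kcal/mol, from 13.8 kcal/mol to 11.4 kcal/mol.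

The two transition states come next, taken bond by bond. The bond orders are of Wiberg's kind, in the IAO basis and the charges are IAO charges, at B3LYP-D3(BJ)/def2-SVP. The bond to ask about is Si8-C5, on the side of the group, and then Si8-C4: how much of its change in bond order has each made, and what charge does Si8 carry? The two members are about the same in the share of its change in bond order that Si8-C4 has made, the share of its change in bond order that Si8-C5 has made and the charge on Si8, all at the transition state. Within one member the two bonds can also be set against each other: at the transition state of the 2-furyl member, Si8-C5 and Si8-C4 are about equally far along. Where on the path from reactant to product does the saddle point lie? The transition state is central in both members.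

Now the ring carbons between which Si8 travels. The 2-furyl member has C5 with a charge of -0.24 e at the transition state of the 2-furyl member, beside C4 with a charge of -0.24 e. The nitro member has C5 with a charge of -0.22 e at the transition state of the nitro member, beside C4 with a charge of -0.22 e.

The end of the step comes from the relaxed products. As computed, the reaction energy in electronic energy between the separate, relaxed molecules of the two sides at ωB97M-V/def2-TZVP//B3LYP-D3(BJ)/def2-SVP in the gas phase for the 2-furyl member, 1.1 kcal/mol, and that for the nitro member, 0.6 kcal/mol, are about the same. The method used for the geometries gives barriers of its own, and the barrier in electronic energy above the reactant at its lowest located minimum at B3LYP-D3(BJ)/def2-SVP in the gas phase for the nitro member, 13.6 kcal/mol, is lower than that for the 2-furyl member, 15.4 kcal/mol.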